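`Br[C:4]([CH:3]=[CH2:9])=[CH2:2].C/[N:7]=[CH:5]/c1ccccc1Cl`

Bromine sits on C4, which is double-bonded to the methylene end C2 and single-bonded to C3. C3 is double-bonded to the second methylene end, C9. The imine carries a methyl group on N7 and a chlorophenyl ring on C5. The step as drawn is `Br[C:4]([CH:3]=[CH2:9])=[CH2:2].C/[N:7]=[CH:5]/c1ccccc1Cl>>C[N:7]1[CH2:9][CH:3]=[C:4](Br)[CH2:2][C@H:5]1c1ccccc1Cl`.

The step drawn here, read from left to right, is a hetero-Diels-Alder reaction of a diene with a heterodienophile.

Which bonds change? Two bonds form, C2-C5 and C9-N7. C4-C3 rises to a double bond, while C2-C4, C3-C9 and C5-N7 each drop to a single bond. The product is a six-membered ring that keeps the bromine on C4. At the exo transition state the reacting atoms form a ring of six atoms.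

How high should the barrier stand? The forecaster judged the imine to be neutral and unactivated, with only its aryl ring as a weak polarizing group. It thought the diene was not strongly activated either. The forecaster expected a poor electronic match between the partners, and it reasoned that the barrier should sit above those of activated cycloadditions.

How far down should the reaction go? The forecaster reasoned that exchanging two pi bonds for two sigma bonds and building a ring should be strongly favourable. It expected the weaker carbon-nitrogen sigma bond and the lost conjugation between imine and aryl ring to take something back. The net change should still be clearly downhill.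

What does the saddle point cost? Every number needs a convention, and here unless something else is named, barriers are counted from the separated molecules and given in electronic energy, in the gas phase, at ωB97M-V/def2-TZVP//B3LYP-D3(BJ)/def2-SVP. The calculation finds a barrier of 19.7 kcal/mol in electronic energy above the separated molecules at ωB97M-V/def2-TZVP//B3LYP-D3(BJ)/def2-SVP in the gas phase. The blind forecast of 31.0 kcal/mol for the barrier in electronic energy above the separated molecules at ωB97M-V/def2-TZVP//B3LYP-D3(BJ)/def2-SVP in the gas phase came out 11.3 kcal/mol too high.

What happens to that number as the kind of energy changes? Zero-point energy comes next, and the saddle point then has a barrier of 21.6 kcal/mol in electronic energy with zero-point energy above the separated molecules at ωB97M-V/def2-TZVP//B3LYP-D3(BJ)/def2-SVP in the gas phase. The enthalpy of activation is the heat content of the saddle point minus that of the separated molecules, with zero-point and thermal energy included. For this step that quantity is a barrier of 20.8 kcal/mol in enthalpy above the separated molecules at ωB97M-V/def2-TZVP//B3LYP-D3(BJ)/def2-SVP in the gas phase. The harmonic treatment of free energy brings a barrier of 35.4 kcal/mol in free energy (harmonic, 1 atm) above the separated molecules at ωB97M-V/def2-TZVP//B3LYP-D3(BJ)/def2-SVP in the gas phase. Treating the low modes after Grimme brings a barrier of 36.4 kcal/mol in free energy (low modes after Grimme, 1 atm) above the separated molecules at ωB97M-V/def2-TZVP//B3LYP-D3(BJ)/def2-SVP in the gas phase. The other standard state gives a barrier of 33.5 kcal/mol in free energy (harmonic, 1 M) above the separated molecules at ωB97M-V/def2-TZVP//B3LYP-D3(BJ)/def2-SVP in the gas phase. With the low modes after Grimme, that standard state gives a barrier of 34.5 kcal/mol in free energy (low modes after Grimme, 1 M) above the separated molecules at ωB97M-V/def2-TZVP//B3LYP-D3(BJ)/def2-SVP in the gas phase.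

Where does the step lead? The path shows a reaction energy that comes to -22.3 kcal/mol in electronic energy between the minima at the two ends of the path at B3LYP-D3(BJ)/def2-SVP in the gas phase. Its two ends also show a reaction energy that comes to -24.4 kcal/mol in electronic energy between the minima at the two ends of the path at ωB97M-V/def2-TZVP//B3LYP-D3(BJ)/def2-SVP in the gas phase. The separated sides show a reaction energy that comes to -34.1 kcal/mol in electronic energy between the separate, relaxed molecules of the two sides at ωB97M-V/def2-TZVP//B3LYP-D3(BJ)/def2-SVP in the gas phase. Concerning the whole step, the blind forecast of -30.0 kcal/mol for the reaction energy in electronic energy between the separate, relaxed molecules of the two sides at ωB97M-V/def2-TZVP//B3LYP-D3(BJ)/def2-SVP in the gas phase came out 4.1 kcal/mol too high.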